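`C[C:9]1=[CH:7][CH:8]=[CH:4]C1.N#C[C:6]#[CH:1]>>C[C@:9]12C[C@H:4]([CH:8]=[CH:7]1)[CH:1]=[C:6]2C#N`

`CO[C:9]1=[CH:7][CH:8]=[CH:4]C1.N#C[C:6]#[CH:1]>>CO[C@@:9]12C[C@@H:4]([CH:8]=[CH:7]1)[CH:1]=[C:6]2C#N`

The two reactions shown share their class: either one, taken from left to right as drawn, is a Diels-Alder reaction with an alkyne as the dienophile.

The methyl member and the methoxy member have the same alkyne on the left-hand side: C6 and C1 joined by a triple bond, with a cyano group on C6. Beside it in each reaction stands a substituted cyclopentadiene, a five-membered carbon ring with double bonds C9-C7 and C8-C4 and a ring methylene between C4 and C9. Each right-hand side is a single bicyclic molecule. The same two bonds are new in both: C9-C6 and C4-C1. No link between two atoms is gone outright, but the multiple bonds are redrawn: C9-C7 drops to a single bond, C8-C4 drops to a single bond, C7-C8 rises to a double bond, and C6-C1 is a double bond on the right where it is triple on the left. The one group that is changed is the one on C9: a methyl group in the methyl member, a methoxy group, bound through its oxygen, in the methoxy member. On both sides of each reaction it sits directly on C9, itself an atom whose bonds change.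

Neither the level nor the medium changes: each number is a reaction energy at B3LYP-D3(BJ)/def2-SVP in the gas phase; both reaction energies are defined alike: the difference between the separate, relaxed molecules of the two sides, with the left-hand side subtracted; the four numbers rest on the structures optimised at B3LYP-D3(BJ)/def2-SVP, on which the harmonic frequencies are computed at the same level; lower means further towards the negative; at 1.0 kcal/mol or less apart, two reaction energies are too close to call; the zero-point-corrected energy of a molecule is its electronic energy together with what its harmonic vibrations hold at absolute zero.

In electronic energy the methyl member shows a reaction energy of -38.2 kcal/mol, the methoxy member one of -34.4 kcal/mol; the difference comes to 3.8 kcal/mol, and the lower value belongs to the methyl member.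

The methyl member has a reaction energy of -33.5 kcal/mol in the zero-point-corrected energy, the methoxy member one of -30.2 kcal/mol; the two differ by 3.3 kcal/mol, with the methyl member the lower.

Run the methoxy member's reaction forwards and the methyl member's backwards, on paper: the energy of that exchange is the methoxy member's reaction energy less the methyl member's.

The shifts from electronic energy to the zero-point-corrected energy are +4.7 kcal/mol (the methyl member) and +4.2 kcal/mol (the methoxy member); the difference between the two changes by 0.5 kcal/mol, from +3.8 kcal/mol to +3.3 kcal/mol.

The count for this class covers 112 pairs built from 157 reactions: the median shift of a reaction energy is 4.7 kcal/mol in size, the median change of a difference 0.2 kcal/mol; eight in ten differences change by 0.4 kcal/mol or less; 92 pairs can be ranked in electronic energy, and in the zero-point-corrected energy the ranking is unchanged in 90, reversed in none and lost, as too close, in 2; this pair was itself counted for the class.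

If a further pair from the class is to be judged, the difference in electronic energy is kept as the estimate in the zero-point-corrected energy, with 0.4 kcal/mol either way covering eight cases out of ten; of the 92 ranked pairs the ranking survives in 90; single reaction energies are shifted at least twice as much, 4.7 kcal/mol against 0.2 kcal/mol in the median; what is measured is the change of the kind of energy, not the error of the harmonic treatment.

The rule, applied to this pair, misses by 0.5 kcal/mol, outside the 0.4 kcal/mol allowed; the ranking is the same both times: the methyl member lies lower in electronic energy and in the zero-point-corrected energy.

How often such an estimate holds was counted on some computed cases of the class; for further cases it may hold less often.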